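`C[CH2:4][O:5][CH:8](N)[N:2]=O`

Read straight from the drawing, C8 in `C[CH2:4][O:5][CH:8](N)[N:2]=O>>N[CH:8]=[O:5].C[CH2:4][N:2]=O` bears an amino group, one hydrogen, the nitroso nitrogen N2 and the ether oxygen O5, and O5 links it to C4, the methylene carbon of an ethyl group. In this step, as in every member of its class, a carbon-nitrogen bond forms, a carbon-nitrogen bond breaks, a carbon-oxygen bond breaks and a carbon-oxygen single bond becomes a double bond; the members are steps that start from one molecule, all from two public data sets and recomputed here. Membership goes by the changing bonds and by which of them share an atom, not by what else the molecule bears; the largest member has 10 non-hydrogen atoms.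

The reactant is one open-chain molecule, and its reacting atoms are linked in the chain C4, O5, C8, N2. C4 carries a methyl group and two hydrogens besides O5. N2 has a double bond to its own oxygen, and its single bond runs to C8. Of the three links in that chain, the two outer ones are the bonds that break: C4-O5 breaks and C8-N2 breaks. The two ends of the chain then join as C4-N2 forms, and the middle link C8-O5 rises to a double bond. At the saddle point the reacting atoms form a ring of four atoms. The one molecule comes apart into two: `N[CH:8]=[O:5]`, formamide, in which C8 now bears a double bond to O5, and `C[CH2:4][N:2]=O`, nitrosoethane, in which N2 now bears the ethyl group through C4.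

Gas phase, electronic energies, barriers from the minimum at the reactant end of the path; the geometries come from B3LYP-D3(BJ)/def2-SVP. This step's barrier reads 49.7 kcal/mol at B3LYP-D3(BJ)/def2-SVP and 57.5 kcal/mol at ωB97M-V/def2-TZVP, a move by +7.8 kcal/mol. Over 128 steps of the class, computed alike, that change has a median of +1.0 kcal/mol; its middle eight tenths run from -1.4 kcal/mol to +4.9 kcal/mol: this step lies over the upper end of that span. Here the allowance outweighs the class's median move, +1.0 kcal/mol; take the barrier at B3LYP-D3(BJ)/def2-SVP of a next step computed alike and add the median of its class; the barrier at ωB97M-V/def2-TZVP should lie within 3.9 kcal/mol of that: the sum lay that near in eight of ten or more of the steps counted. With nothing added this step's barrier at B3LYP-D3(BJ)/def2-SVP lies 7.8 kcal/mol from the one at ωB97M-V/def2-TZVP; the class's median brings it to 50.7 kcal/mol, which is 6.8 kcal/mol off: outside the allowance. This step is itself among the 128 steps counted.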